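`C[C:7](=[CH2:1])[CH2:8][S@:4](C)=[N:2]C(=O)c1ccc(F)cc1`

C1-N2 and C8-S4 are the bonds that have to be made and broken, in that order of naming, in this step: `C[C:7](=[CH2:1])[CH2:8][S@:4](C)=[N:2]C(=O)c1ccc(F)cc1>>C[C:7]([CH2:1][N:2](C(=O)c1ccc(F)cc1)[S:4]C)=[CH2:8]`.

As drawn, from left to right, this step is a [2,3] rearrangement of an allyl sulfilimine to an N-allyl sulfenamide.

What is the molecule on the left? It is `[CH2:1]=[C:7](C)[CH2:8][S@:4](C)=[N:2]C(=O)c1ccc(F)cc1`. A three-carbon unit runs from C1 through C7 to C8. C7 is its central carbon and bears a methyl group. S4 is attached to C8, carries a methyl group of its own and is drawn with a defined configuration. N2 is doubly bonded to S4 and bears a para-fluorobenzoyl group through its carbonyl carbon.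

What is the molecule on the right? It is `[CH2:8]=[C:7](C)[CH2:1][N:2]([S:4]C)C(=O)c1ccc(F)cc1`. Here N2 has three neighbours: C1, S4 and the carbonyl carbon of the same para-fluorobenzoyl group. S4 has two neighbours, N2 and its methyl group, and the drawing gives it no configuration.

Which bonds are new, and which are gone? C1-N2 is the new bond, and it joins the two ends of the molecule that stand apart on the left. C8-S4 is lost. In the three-carbon unit, C7-C8 rises to a double bond and C1-C7 drops to a single bond. The bond between sulfur and nitrogen is drawn double on the left and single on the right.

What stands at the carbon ends of the unit? C1 is a methylene carbon on both sides, and C8 is one as well. On the right, C8 is the terminal alkene carbon, and C1 links C7 to N2.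

The energies are electronic, in the gas phase; a reaction energy is the difference between the reactant and the product, each at its lowest located minimum; the geometries come from B3LYP-D3(BJ)/def2-SVP and stay the same at both levels.

The reaction energy of this step is -22.2 kcal/mol at B3LYP-D3(BJ)/def2-SVP, -14.6 kcal/mol at ωB97M-V/def2-TZVP: a shift of +7.6 kcal/mol.

For this class (70 counted steps), the shift has its median at +6.8 kcal/mol; +5.8 kcal/mol to +8.2 kcal/mol holds eight of ten; among those counted, this step lies inside that span.

With a further step of this class in hand, the class's rule gives that step's reaction energy at ωB97M-V/def2-TZVP as the one at B3LYP-D3(BJ)/def2-SVP plus 6.8 kcal/mol, with a margin of 1.4 kcal/mol, that span's farthest reach from its median; what the margin covers is the shift's spread among the counted steps, not the error of either level.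

On this step: -22.2 kcal/mol plus 6.8 kcal/mol gives -15.4 kcal/mol; the value computed at ωB97M-V/def2-TZVP is -14.6 kcal/mol; the difference, 0.8 kcal/mol, is inside the margin; the rule aside, 7.6 kcal/mol separates the value at B3LYP-D3(BJ)/def2-SVP from the value at ωB97M-V/def2-TZVP.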